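The forecaster thought first that these two molecules would be a poor electronic match. A sceptic asks what they are and what they become: `COC(=O)[N:6]=[N+:7]=[N-:9].C[C:8](C)=[CH:5]C(=O)C(F)(F)F>>COC(=O)[N:6]1[N:7]=[N:9][C@@H:5](C(=O)C(F)(F)F)[C:8]1(C)C`. The step drawn here, read from left to right, is a 1,3-dipolar cycloaddition of an azide to an alkene. Partner A is `COC(=O)[N:6]=[N+:7]=[N-:9]`, which bears N6, N7 and N9, and partner B is `C[C:8](C)=[CH:5]C(=O)C(F)(F)F`, which bears C5 and C8. As drawn, N6 carries the methoxycarbonyl group, C5 carries a hydrogen and the trifluoroacetyl group, and C8 carries two methyl groups. N6-C8 and N9-C5 form, and a ring of five atoms closes.

How high should the barrier be? The forecaster reasoned that the ester group on N6 would weaken partner A as a donor. It reasoned that the trifluoroacetyl group would leave partner B poor in electrons, so that neither partner would be a good donor for the other. It argued that the two methyl groups on C8 would resist the approach of N6. The forecaster concluded that the barrier would stand clearly above that of a simple alkyl azide.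

Which forming bond should be the shorter at the saddle point? The forecaster reasoned that C5 would be the readier carbon, with its hydrogen and its neighbouring carbonyl group. N9, the terminal end of the dipole, was thought to be the least encumbered. The forecaster expected N9-C5 to be the more advanced bond and N6-C8 the less advanced one. With both bonds engaged but still beyond their final lengths, the transition state should be central.

How many stages does the path have? The path has a single stage, and its transition state has a single imaginary frequency of 321i cm-1.

How high is the climb? Unless the sentence names something else, read every energy as electronic energy at ωB97M-V/def2-TZVP on geometries from B3LYP-D3(BJ)/def2-SVP in the gas phase and every barrier as measured from the separated molecules. One figure is a barrier that comes to 11.8 kcal/mol in electronic energy above the separated molecules at B3LYP-D3(BJ)/def2-SVP in the gas phase. The second figure is a barrier that comes to 19.3 kcal/mol in electronic energy above the separated molecules at ωB97M-V/def2-TZVP//B3LYP-D3(BJ)/def2-SVP in the gas phase. The blind forecast of 26.0 kcal/mol for the barrier in electronic energy above the separated molecules at ωB97M-V/def2-TZVP//B3LYP-D3(BJ)/def2-SVP in the gas phase turned out 6.7 kcal/mol too high. Between the two sides of the step stands a -23.8 kcal/mol reaction energy in electronic energy between the separate, relaxed molecules of the two sides at ωB97M-V/def2-TZVP//B3LYP-D3(BJ)/def2-SVP in the gas phase.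

What does the geometry of the saddle point cost each partner? The electronic distortion energy of partner A at B3LYP-D3(BJ)/def2-SVP in the gas phase, 23.4 kcal/mol, is larger than that of partner B, 9.4 kcal/mol. Against that stands an electronic interaction energy of -20.9 kcal/mol between the two distorted partners at the transition state at B3LYP-D3(BJ)/def2-SVP in the gas phase.

Where do the forming bonds stand? The optimised structure has N6-C8 at 2.07 Å at the transition state, against N6-C8 at 1.49 Å at the product end of the path. The blind forecast of 2.35 Å for N6-C8 at the transition state turned out 0.28 Å too long. The other new bond comes with N9-C5 at 2.22 Å, against N9-C5 at 1.48 Å at the product end of the path. The blind forecast of 2.05 Å for N9-C5 at the transition state turned out 0.17 Å too short.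

How much bonding is there at the saddle point? By bond order is meant the Wiberg bond order in the IAO basis, by charge the IAO charge, at B3LYP-D3(BJ)/def2-SVP. The forming bonds reach a bond order of 0.35 for N6-C8 at the transition state and a bond order of 0.33 for N9-C5. Inside the partners, the calculation has a bond order of 1.33 for N6-N7, a bond order of 2.17 for N7-N9 and a bond order of 1.37 for C8-C5.

How far along is that? N6-C8 has covered 38% of the way to its product bond order, and N9-C5 has covered 33% of the way to its product bond order. N6-C8 and N9-C5 are about equally far along at the transition state. On average the two forming bonds stand at 36% of their change in bond order at the transition state. The blind forecast that the transition state would be central does not hold: this is an early transition state.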